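The forecaster could see the two drawn molecules, the bonds that change, the level of theory and the medium; no energy, no length and no bond order from the calculation lay before it. The reaction is `CC[C:4]#[N+:7][O-:1].O=C1CC[CH:2]=[C:9]1Br>>CC[C:4]1=[N:7][O:1][C@@:9]2(Br)C(=O)CC[C@@H:2]12`. In the naming used from here on, partner A is `CC[C:4]#[N+:7][O-:1]`, which bears O1, C4 and N7, and partner B is `O=C1CC[CH:2]=[C:9]1Br`, which bears C2 and C9. In partner A an ethyl group sits on C4, which is drawn with a triple bond to the positively charged N7, and N7 carries the negatively charged O1. Partner B is a five-membered ring ketone whose double bond joins C2, which bears a hydrogen, to C9, which bears the bromine and is attached to the carbonyl carbon. Two new bonds are drawn in the product, C4-C2 and O1-C9, so a second five-membered ring is closed onto the ring of the ketone.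

The forecaster reasoned that the carbon end of the dipole would act as a nucleophile toward the ring carbon two atoms from the carbonyl group. It reasoned that the carbonyl group should polarise the double bond and that the bromine should add an inductive pull at its own carbon. The two new bonds were therefore expected to form unequally. The carbon-carbon bond should be the more advanced and the shorter of the two at the saddle point. The carbon-oxygen bond would have to form at a carbon that carries a halogen and stands next to a carbonyl group, and the forecaster thought that it should be the longer one. For the barrier, the forecaster argued that additions of this kind to an activated alkene would cost little in the gas phase. Both forming distances were expected to stand well above the lengths of the finished single bonds, and the forecaster concluded that the transition state should lie early on a path expected to release energy.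

The optimised saddle point, in which the reacting atoms form a ring of five atoms, has a single imaginary frequency of 436i cm-1. The carbon-carbon contact comes out as C4-C2 at 2.08 Å at the transition state. On this distance, the forecast of 2.22 Å for C4-C2 was 0.14 Å too long, which counts as a hit. The same bond ends as C4-C2 at 1.51 Å at the product end of the path. The second contact of the saddle point is found as O1-C9 at 2.47 Å at the transition state. The forecast of 2.50 Å for O1-C9 was 0.03 Å too long, which counts as a hit. At the end of the path this bond stands as O1-C9 at 1.41 Å at the product end of the path.

How far has each bond come at that geometry? A convention is needed for the answer: the charges are IAO charges and the bond orders are of Wiberg's kind, in the IAO basis, at B3LYP-D3(BJ)/def2-SVP. By this count, C4-C2 has made 36% of its change in bond order at the transition state, and O1-C9 has made 17% of its change in bond order. For the pair, the two forming bonds have made 27% of their change in bond order on average. As to where the saddle point lies on the path, the blind forecast that the transition state would be early holds: the transition state is early.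

The energies remain, and their convention is this: unless something else is named, an energy here is an electronic energy at ωB97M-V/def2-TZVP on geometries from B3LYP-D3(BJ)/def2-SVP in the gas phase, and a barrier is counted from the separated molecules. The geometry of the saddle point can be taken apart into its two bent molecules, and the electronic distortion energy of partner A at B3LYP-D3(BJ)/def2-SVP in the gas phase, 17.5 kcal/mol, is larger than that of partner B, 6.6 kcal/mol. Against these costs stands an electronic interaction energy of -15.6 kcal/mol between the two distorted partners at the transition state at B3LYP-D3(BJ)/def2-SVP in the gas phase. The ring closure as a whole is computed with a -43.5 kcal/mol reaction energy in electronic energy between the separate, relaxed molecules of the two sides at ωB97M-V/def2-TZVP//B3LYP-D3(BJ)/def2-SVP in the gas phase. With the method of the geometries alone the calculation finds a barrier in electronic energy above the separated molecules at B3LYP-D3(BJ)/def2-SVP in the gas phase that comes to 8.6 kcal/mol. The single-point energies on the same geometries yield a barrier in electronic energy above the separated molecules at ωB97M-V/def2-TZVP//B3LYP-D3(BJ)/def2-SVP in the gas phase that comes to 14.3 kcal/mol. For this height, the blind forecast of 13.0 kcal/mol for the barrier in electronic energy above the separated molecules at ωB97M-V/def2-TZVP//B3LYP-D3(BJ)/def2-SVP in the gas phase was 1.3 kcal/mol too low, which counts as a hit.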